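What does the saddle point of `FC(F)[c:5]1nc[cH:3][n:8][n:4]1.Brc1ccc(C[C:9]#[CH:2])cc1>>FC(F)[c:5]1nc[cH:3][c:9](Cc2ccc(Br)cc2)[cH:2]1.[N:8]#[N:4]` look like, with four bonds to change between the two sides? The step drawn here, read from left to right, is a Diels-Alder reaction of a triazine or pyridazine with an alkyne in which dinitrogen leaves in the same kinetic step. From the saddle point the path followed at this level leads down to the aromatic ring and dinitrogen; at the bicyclic adduct's geometry, far below the saddle point, it crosses a nearly flat shelf, falling only a little, without stopping at a minimum: on this path cycloaddition and loss of dinitrogen are one step.

Partner A is `FC(F)[c:5]1nc[cH:3][n:8][n:4]1`, which bears C3, N4, C5 and N8, and partner B is `[CH:2]#[C:9]Cc1ccc(Br)cc1`, which bears C2 and C9. The ring of partner A contains three nitrogen atoms and three carbon atoms, with N4 and N8 as neighbours. C5 sits between N4 and the third nitrogen and bears the difluoromethyl group; C3 is bonded to N8 and bears a hydrogen. In partner B, C2 is the alkyne end with its hydrogen, and C9 bears a methylene linked to a bromophenyl ring. C5-C2 and C3-C9 form, C5-N4 and N8-C3 break, and N4 and N8 leave as dinitrogen. The two ring carbons carry different groups, and so do the two alkyne carbons. Which new bond is the shorter at the saddle point? Do the ring bonds to N4 and N8 stretch while the new bonds form, or do they wait? And which partner gives up charge?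

The optimised structure has 2.12 Å for C5-C2 and 2.24 Å for C3-C9 and 1.38 Å for C5-N4 and 1.37 Å for N8-C3 at the transition state, with a single imaginary frequency of 491i cm-1. Of the two new bonds, C5-C2 at the transition state, 2.12 Å, is shorter than C3-C9, 2.24 Å. The ring bonds start from a C5-N4 distance of 1.33 Å at the reactant end of the path and an N8-C3 distance of 1.33 Å. The new bonds end at a C5-C2 distance of 1.40 Å at the product end of the path and a C3-C9 distance of 1.40 Å. What moves in the imaginary mode? Of the stretching of the four forming and breaking bonds in the imaginary mode, C5-C2 makes up 51%, and of the stretching of the four forming and breaking bonds in the imaginary mode, C3-C9 makes up 46%.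

By bond order is meant the Wiberg bond order in the IAO basis, by charge the IAO charge, at B3LYP-D3(BJ)/def2-SVP. How far has each bond come? C5-C2 stands at 26% of its change in bond order at the transition state, and C3-C9 stands at 22% of its change in bond order. For the ring bonds, C5-N4 stands at 17% of its change in bond order, and N8-C3 stands at 15% of its change in bond order. Along the path C5-C2 and C3-C9 change together. As for the bonds to nitrogen, along the path C5-C2 changes before C5-N4, and along the path C3-C9 changes before N8-C3. The path runs in two stages through a single transition state, with no minimum between them. On the position of the saddle point along that path, on average the four forming and breaking bonds stand at 20% of their change in bond order at the transition state, and the saddle point is early.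

The question of charge comes next. In the frontier orbitals, the gap from the HOMO of partner B to the LUMO of partner A at B3LYP-D3(BJ)/def2-SVP, 4.0 eV, is smaller than the gap from the HOMO of partner A to the LUMO of partner B at B3LYP-D3(BJ)/def2-SVP, 6.2 eV. At the saddle point itself, partner B has given up 0.09 e of charge at the transition state, and partner A has taken up 0.09 e of charge at the transition state.

Now the energies: the setting, unless another is named: electronic energy, ωB97M-V/def2-TZVP//B3LYP-D3(BJ)/def2-SVP, the gas phase, with a barrier measured from the separated molecules. How high is the climb? The calculation gives a barrier that comes to 19.3 kcal/mol in electronic energy above the separated molecules at ωB97M-V/def2-TZVP//B3LYP-D3(BJ)/def2-SVP in the gas phase. What does it cost to bend each partner into shape? The 22.7 kcal/mol of electronic energy to distort partner A, the 12.4 kcal/mol of electronic energy to distort partner B and the electronic interaction energy of -20.6 kcal/mol between them add up to the barrier of 14.5 kcal/mol in electronic energy above the separated molecules at B3LYP-D3(BJ)/def2-SVP in the gas phase. Where does the step end? It ends with a reaction energy that comes to -104.6 kcal/mol in electronic energy between the separate, relaxed molecules of the two sides at ωB97M-V/def2-TZVP//B3LYP-D3(BJ)/def2-SVP in the gas phase.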